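Which bonds change in `[CH3:1][OH:9].CC(C)/[CH:8]=[N:2]/C>>[CH2:1]=[O:9].CC(C)[CH2:8][NH:2]C`, and what barrier does this step have?

As drawn, from left to right, this step is an uncatalysed transfer of two hydrogens from an alcohol to an imine.

Two bonds have to be made, H1-C8 and H9-N2, and two have to be broken, H1-C1 and O9-H9. Let us take the two molecules one at a time. The alcohol is methanol, `[CH3:1][OH:9]`. Its carbon, C1, carries three hydrogens, one of them H1, and a single bond to O9. Its oxygen, O9, carries H9. The two hydrogens that travel therefore start on neighbouring atoms of one molecule, one on carbon and one on oxygen.

The imine, `C/[N:2]=[CH:8]/C(C)C`, has a double bond between C8 and N2. C8 carries one hydrogen and an isopropyl group, and N2 carries a methyl group and no hydrogen. As drawn, the isopropyl and methyl groups stand on opposite sides of that double bond. Now mind where each hydrogen lands: H1 passes from carbon C1 to carbon C8, and H9 passes from oxygen O9 to nitrogen N2.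

On the methanol side, C1-O9 rises to a double bond, which gives formaldehyde, `[CH2:1]=[O:9]`, with the other two hydrogens still on C1. On the imine side, C8-N2 drops to a single bond, which gives the secondary amine `C[NH:2][CH2:8]C(C)C`. In it, C8 bears the new hydrogen (the former H1) and N2 bears the new hydrogen (the former H9). All four species are drawn neutral, with no formal charge on any atom.

The geometries come from B3LYP-D3(BJ)/def2-SVP; the barriers, electronic energies in the gas phase, count from the separated molecules.

+5.2 kcal/mol: by so much this step's barrier moves from B3LYP-D3(BJ)/def2-SVP, 19.3 kcal/mol, to B3LYP-D3(BJ)/def2-TZVP, 24.5 kcal/mol.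

Eight of ten of the 92 steps of its class computed alike show a move between +5.0 kcal/mol and +6.7 kcal/mol, with a median of +5.8 kcal/mol: this step lies inside that span.

What to allow for on a next step of this class computed alike: 0.9 kcal/mol around the barrier at B3LYP-D3(BJ)/def2-SVP with the class's median added, as in eight of ten or more of these steps.

For this step too the sum came within the allowance: 25.1 kcal/mol, 0.6 kcal/mol from its barrier at B3LYP-D3(BJ)/def2-TZVP; without the median added the miss is 5.2 kcal/mol; this step is one of the 92 steps counted.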